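The part that moves in both of these molecules is a single bond joining a ring nitrogen to a benzene carbon, and I want to set the two side by side for you. The first is `C[c:8]1[n:7]([c:6]([CH3:1])cc1/C=C1/C(=O)N(C)/C(S1)=N/C)-[c:2]1[c:3](OC)ccc(C)[cH:5]1`, case A, turning about N7-C2. The second is `c12[nH]ncc1c(c(C)cc2)-c1c([n:9][n:16](-[c:13]2[c:11](cc(NC(C=C)=O)c[cH:17]2)[CH3:12])[c:10]1[CH3:15])C(C)C`, case B, turning about N16-C13. A neural network potential named OrbMol v2 supplied the structures and energies. In both drawings the nitrogen end of the axis sits in a five-membered aromatic ring and the carbon end sits in a six-membered one. The difference lies in the five-membered ring: case A has a pyrrole with a single nitrogen, while in case B the pyrazole has a second nitrogen bonded to the first. The step, each time, is a rotation about the bond linking two aromatic rings, by way of the flat form.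

Take case A first. Of the four atoms beside the axis of case A, C6 bears a methyl group, C8 bears a methyl group, C3 bears a methoxy group and C5 bears a hydrogen. Going through the plane brings C6 of case A past C5 and C8 past C3. The second of those pairs sets two groups against each other, and that is the edge to keep an eye on. Now follow the turn itself, point by point. The angle between the two ring planes of case A moves from about 75° through 8° at the transition state to about 80°. At the saddle point, where C6 of case A meets C5, H1···H5 is down to 1.83 Å. Energies are gas-phase electronic energy, counted from the first minimum. The calculation gives a 29.3 kcal/mol barrier for case A. One starting conformer of each molecule was followed. The end of case A lies at 0.0 kcal/mol against the start, which counts as level. The potential stands in for ωB97M-V in def2-TZVPD.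

Case B reads differently at the same place. Around N16-C13 of case B, N9 is bare, C10 bears a methyl group, C17 bears a hydrogen and C11 bears a methyl group. Going through the plane brings C10 of case B past C17 and N9 past C11. Each pair here holds a single group. At the saddle point the twist about N16-C13 of case B comes to 1°; it is about 70° in the first minimum and about 75° in the second minimum. On the edge where C10 of case B faces C17, the closest contact at the saddle point is H15···H17 at 2.02 Å. Where N9 of case B passes C11, N9···H12 closes to 2.48 Å in the transition structure. The angle C10-N16-C13 of case B is 127° in the first minimum, 131° in the transition structure and 127° in the second minimum. N16-C13 of case B moves from 1.42 Å through 1.43 Å in the transition state to 1.42 Å. Turning through the plane costs a barrier of 8.7 kcal/mol for case B. Each molecule has a single computed transition state here, and others may exist. The end of case B lies at 0.0 kcal/mol against the start, which counts as level.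

Now put the two side by side. From case B to case A the barrier goes up by 20.6 kcal/mol. Away from the axis, case A carries a five-membered ring with sulfur, and case B carries a fused ring system and an amide. These are different molecules, so a gap in barrier need not come from the axis alone.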